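Student: What happens along `C[C:2](=[CH2:8])[C-:5](c1cc(F)cc(F)c1)[N+:3](C)=[CH2:6]>>C[C:2]1=[C:5](c2cc(F)cc(F)c2)[N:3](C)[CH2:6][CH2:8]1`, and how hard is it?

Tutor: How far has C6-C8 come when the system crosses the top of its path? Start from the drawing. On the left, C5 carries the formal negative charge and the phenyl ring with its two fluorines. C5 is joined on one side to N3, which carries the formal positive charge, a methyl group and a double bond to the methylene end C6. On its other side, C5 is joined to C2, which carries a methyl group and a double bond to the methylene end C8. On the right, the two methylene ends are bonded to each other. The product holds a five-membered ring.

One bond forms as drawn, C6-C8, and none breaks. N3-C6 drops to a single bond, C2-C8 drops to a single bond, and C5-C2 rises to a double bond. As drawn, from left to right, this step is a 1,5-electrocyclisation of a C-vinyl azomethine ylide.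

Does the path pause anywhere on the way? What has become of the drawn double bonds at the top? Which end of the new bond changes its charge?

By bond order is meant the Wiberg bond order in the IAO basis, by charge the IAO charge, at B3LYP-D3(BJ)/def2-SVP. The optimised saddle point has C6-C8 at 2.47 Å at the transition state, and the path ends with C6-C8 at 1.54 Å at the product end of the path. For the new bond, the calculation has C6-C8 with a bond order of 0.38 at the transition state, and C6-C8 has covered 28% of the way to its product bond order. Around the growing ring stand N3-C6 with a bond order of 1.34, C2-C8 with a bond order of 1.48 and C5-C2 with a bond order of 1.38. The saddle point is early. The path has a single stage.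

Now the two ends of the new bond. The methylene end on nitrogen has a charge of -0.32 e on C6 at the reactant end of the path and a charge of -0.23 e on C6 at the transition state. The other end has a charge of -0.36 e on C8 at the reactant end of the path and a charge of -0.36 e on C8 at the transition state.

How high is the top? Energies are given in electronic energy at ωB97M-V/def2-TZVP//B3LYP-D3(BJ)/def2-SVP in the gas phase and a barrier is counted from the reactant at its lowest located minimum, unless something else is named. The calculation arrives at a barrier that comes to 10.3 kcal/mol above the reactant at its lowest located minimum, in electronic energy at ωB97M-V/def2-TZVP//B3LYP-D3(BJ)/def2-SVP in the gas phase.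

And with a continuum of acetonitrile around the molecule? The barrier, counted from the reactant at its lowest located minimum, moves by 0.4 kcal/mol on the way from the gas phase into the SMD (solvation model based on density) continuum model of acetonitrile, at B3LYP-D3(BJ)/def2-SVP, in electronic energy: the two values count as about the same.

Where does the step end? It ends with a reaction energy of -50.3 kcal/mol between the reactant and the product, each at its lowest located minimum, in electronic energy at ωB97M-V/def2-TZVP//B3LYP-D3(BJ)/def2-SVP in the gas phase.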